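How far along its path does the saddle point of this step lie, and does that go with the other steps of its class?

Let us start with what is drawn, the whole step in one line: `N#CC[C:2]1=[C:6](C(F)(F)F)[CH2:7][O:5][C:9](=O)[CH2:4]1>>N#CC[C:2]([C:6](C(F)(F)F)=[CH2:7])=[CH2:4].O=[C:9]=[O:5]`. Look at the left side and go round the ring atom by atom. C2 carries a methylene group that ends in a cyano group, and the cyano group therefore stands one carbon away from the ring. C6, joined to C2 by the ring double bond, carries the trifluoromethyl group. C7 is a ring methylene and stands between C6 and O5. O5 is the ring oxygen of the ester group, and it is bonded to C9, the carbonyl carbon. C9 also holds the carbonyl oxygen outside the ring, and it is bonded to C4, a second ring methylene, which is bonded in turn to C2. Counted round, the reactant is a six-membered ring with one oxygen in it. On the right side stand two molecules, the diene `C=C(CC#N)C(=C)C(F)(F)F` and carbon dioxide `O=C=O`.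

As drawn, from left to right, this step is a retro-hetero-Diels-Alder loss of carbon dioxide from a 3,6-dihydro-2-pyranone to a diene.

Now go through the bonds from left to right. Two bonds break, and both are ring bonds: C4-C9 joins a ring methylene to the carbonyl carbon, and C7-O5 joins the other ring methylene to the ring oxygen. C9 and O5 leave with the carbonyl oxygen as carbon dioxide, and O5-C9 rises to a double bond. The remaining four carbons make an open chain in the order C4, C2, C6, C7. C4-C2 rises to a double bond, and C6-C7 rises to a double bond. C2-C6, the double bond of the reactant, drops to a single bond. The groups stay on their atoms: the methylene with its cyano group on C2 and the trifluoromethyl group on C6, now the two inner carbons of the diene. C4 and C7 become its two methylene ends. Each breaking bond therefore has one end on a methylene carbon, and each of these carbons is bonded to a carbon that bears a group. What remains to ask is how far the two breaking bonds have come at the saddle point.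

How far a bond has come means the share that it has made of its change in Wiberg bond order between the path's two ends; energies are electronic, at B3LYP-D3(BJ)/def2-SVP, in the gas phase, counted from the minimum at the reactant end of the path. The step has a barrier of 40.3 kcal/mol and a reaction energy of -3.1 kcal/mol. At the saddle point C4-C9 measures 1.83 Å (bond order 0.56) and C7-O5 measures 2.09 Å (bond order 0.32). The 409 steps of its class, computed alike, have a median of 53% for how far the two breaking bonds have come at the saddle point, and eight of ten lie between 50% and 56%; here it is 54% on the mean: this step lies inside that span. Cut in two at their median reaction energy, -0.4 kcal/mol, these steps stand so: the half with the lower reaction energies has its saddle points at a median of 53%, the other half at 54%: within a point of each other: in this class the two halves do not part; this step is of the half with the lower reaction energies. Three classes computed alike, in the order of their median reaction energies, each with that median and with the median of how far the bonds have come at its saddle points: a 1,3-dipolar cycloaddition of a nitrile sulfide to an alkyne, 205 steps: -75.4 kcal/mol, 18%; a hetero-Diels-Alder reaction of a heterodiene with an alkene, 165 steps: -29.0 kcal/mol, 35%; this step's class, 409 steps: -0.4 kcal/mol, 53%. Of every 100 steps of this step's class 0 have the bond in C4-C9's place further along at the saddle point, 100 the one in C7-O5's place, and in 0 the two are level or no call can be made; in this step C7-O5 is the further along. Within 3 points of the median of this step's class: there lie eight of ten or more of its steps, and so much a next step of the class has to allow for.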